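The question is how high the barrier of this step is, and how that number depends on what is counted. In the step `C=C[N:6]=[N+:5]=[N-:8].CC(C)[C:4](C)=[CH2:9]>>C=C[N:6]1[N:5]=[N:8][CH2:9][C@@:4]1(C)C(C)C`, N6 carries the vinyl group and N8 is the free end of the azide, while C4 bears a methyl and an isopropyl group and C9 is the methylene end of the alkene. The step drawn here, read from left to right, is a 1,3-dipolar cycloaddition of an azide to an alkene. The new bonds are N6-C4 and N8-C9, and C4-C9 and N5-N6 each drop to a single bond. The product holds a ring of five atoms.

The forecaster reasoned that the barrier should lie above that of a simple azide with a plain alkene because both ends of N6-C4 would carry substituents and conjugation would stabilise the dipole. It reasoned that the reaction should run clearly downhill because two sigma bonds would replace two pi bonds, but it also expected the new quaternary centre at C4 to take away from the energy released.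

To put a number on the step, the level is ωB97M-V/def2-TZVP//B3LYP-D3(BJ)/def2-SVP in the gas phase, the energies are given in electronic energy and a barrier is counted from the separated molecules, unless something else is named. The saddle point stands at a barrier of 19.3 kcal/mol in electronic energy above the separated molecules at ωB97M-V/def2-TZVP//B3LYP-D3(BJ)/def2-SVP in the gas phase. On this height, the blind forecast of 24.0 kcal/mol for the barrier in electronic energy above the separated molecules at ωB97M-V/def2-TZVP//B3LYP-D3(BJ)/def2-SVP in the gas phase turned out 4.7 kcal/mol too high.

Next in line comes a barrier of 20.3 kcal/mol in electronic energy with zero-point energy above the separated molecules at ωB97M-V/def2-TZVP//B3LYP-D3(BJ)/def2-SVP in the gas phase. Enthalpy brings a barrier of 19.8 kcal/mol in enthalpy above the separated molecules at ωB97M-V/def2-TZVP//B3LYP-D3(BJ)/def2-SVP in the gas phase. Free energy brings a barrier of 33.2 kcal/mol in free energy (harmonic, 1 atm) above the separated molecules at ωB97M-V/def2-TZVP//B3LYP-D3(BJ)/def2-SVP in the gas phase. The treatment of low modes after Grimme gives each vibration an entropy between that of a harmonic oscillator and that of a free rotor, the closer to the rotor the softer the vibration, while zero-point energy and enthalpy stay harmonic. That treatment leads to a barrier of 33.7 kcal/mol in free energy (low modes after Grimme, 1 atm) above the separated molecules at ωB97M-V/def2-TZVP//B3LYP-D3(BJ)/def2-SVP in the gas phase. A change of standard state leads to a barrier of 31.3 kcal/mol in free energy (harmonic, 1 M) above the separated molecules at ωB97M-V/def2-TZVP//B3LYP-D3(BJ)/def2-SVP in the gas phase. The same change on the Grimme treatment leads to a barrier of 31.8 kcal/mol in free energy (low modes after Grimme, 1 M) above the separated molecules at ωB97M-V/def2-TZVP//B3LYP-D3(BJ)/def2-SVP in the gas phase.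

Turning to the level of theory, with the saddle point and the minima on both sides kept as optimised at B3LYP-D3(BJ)/def2-SVP, the barrier in electronic energy above the separated molecules in the gas phase comes to 12.4 kcal/mol at B3LYP-D3(BJ)/def2-SVP, 19.4 kcal/mol at B3LYP/6-31G(d), 16.4 kcal/mol at M06-2X/6-31G(d) and 19.3 kcal/mol at ωB97M-V/def2-TZVP. Against the level of the geometry itself, going from B3LYP-D3(BJ)/def2-SVP to B3LYP/6-31G(d)//B3LYP-D3(BJ)/def2-SVP, in electronic energy in the gas phase, raises the barrier, counted from the separated molecules, by 7.0 kcal/mol. Against the same reference, going from B3LYP-D3(BJ)/def2-SVP to M06-2X/6-31G(d)//B3LYP-D3(BJ)/def2-SVP, in electronic energy in the gas phase, raises the barrier, counted from the separated molecules, by 4.0 kcal/mol.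

The two solvents enter last. In the first solvent, at B3LYP-D3(BJ)/def2-SVP, in electronic energy, a conductor-like polarizable continuum model of acetonitrile in place of the gas phase moves the barrier, counted from the separated molecules, by 0.5 kcal/mol: the two values count as about the same; at B3LYP-D3(BJ)/def2-SVP, in electronic energy, the SMD (solvation model based on density) continuum model of acetonitrile in place of the gas phase moves the barrier, counted from the separated molecules, by 1.0 kcal/mol: the two values count as about the same. In the second solvent, at B3LYP-D3(BJ)/def2-SVP, in electronic energy, a conductor-like polarizable continuum model of toluene in place of the gas phase moves the barrier, counted from the separated molecules, by 0.4 kcal/mol: the two values count as about the same; at B3LYP-D3(BJ)/def2-SVP, in electronic energy, the SMD (solvation model based on density) continuum model of toluene in place of the gas phase moves the barrier, counted from the separated molecules, by 0.9 kcal/mol: the two values count as about the same.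

The step delivers a reaction energy that comes to -23.6 kcal/mol in electronic energy between the minima at the two ends of the path at B3LYP-D3(BJ)/def2-SVP in the gas phase. The path shows a reaction energy that comes to -27.7 kcal/mol in electronic energy between the minima at the two ends of the path at ωB97M-V/def2-TZVP//B3LYP-D3(BJ)/def2-SVP in the gas phase. The two sides show a reaction energy that comes to -32.4 kcal/mol in electronic energy between the separate, relaxed molecules of the two sides at ωB97M-V/def2-TZVP//B3LYP-D3(BJ)/def2-SVP in the gas phase. The blind forecast of -23.0 kcal/mol for the reaction energy in electronic energy between the separate, relaxed molecules of the two sides at ωB97M-V/def2-TZVP//B3LYP-D3(BJ)/def2-SVP in the gas phase turned out 9.4 kcal/mol too high.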